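Which bonds are made and broken in `O=C[CH:4]=[CH2:6].C[C:3](=[O:8])[O:5][OH:7]>>O=C[C@@H:4]1[CH2:6][O:7]1.C[C:3]([OH:8])=[O:5]`, and what barrier does the calculation give for this step?

As drawn, from left to right, this step is an epoxidation of an alkene by a peracid (the Prilezhaev reaction).

Three bonds have to be made, C6-O7, C4-O7 and H7-O8, and two have to be broken, O7-H7 and O7-O5. The alkene is propenal, and its double bond joins C4 and C6. C6 is a methylene end that carries two hydrogens and no other group. C4 carries one hydrogen and the formyl group, whose carbon is bonded directly to C4. The bonds of that formyl group stay as they are on both sides of the arrow. The peracid is peracetic acid. C3 carries a methyl group, is doubly bonded to O8 and singly bonded to O5. O5 is bonded to O7, and O7 carries H7, so the chain from C3 runs through O5 and O7 to H7. The methyl group also stays unchanged as drawn.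

O7 is the atom handed to the alkene: O7-O5 breaks, and C6-O7 and C4-O7 form. H7 is lost from O7 and passes to O8, the oxygen doubly bonded to C3 in the peracid, so H7-O8 is a new bond. C6-C4 drops to a single bond, O5-C3 rises to a double bond, and C3-O8 drops to a single bond. One product is an epoxide, with a new three-membered ring of C4, C6 and O7, and C4 is a stereocentre as drawn. The other product is acetic acid, with the former H7 on O8.

Counted from the separated molecules: electronic energies, gas phase, geometries from B3LYP-D3(BJ)/def2-SVP throughout.

From B3LYP-D3(BJ)/def2-SVP to B3LYP-D3(BJ)/def2-TZVP this step's barrier goes from 16.7 kcal/mol to 18.4 kcal/mol: by +1.7 kcal/mol.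

Of its class 176 steps are computed alike: for them that move has a median of +1.9 kcal/mol, and eight of ten lie between +0.8 kcal/mol and +3.0 kcal/mol: this step lies inside that span.

For a next step of this class computed alike: add the class's median to the barrier at B3LYP-D3(BJ)/def2-SVP and allow for 1.1 kcal/mol: in eight of ten or more of these steps the sum lay that near the barrier at B3LYP-D3(BJ)/def2-TZVP.

On this step itself 16.7 kcal/mol with the median added gives 18.6 kcal/mol, 0.2 kcal/mol from the 18.4 kcal/mol at B3LYP-D3(BJ)/def2-TZVP: within that allowance; without the median added the miss is 1.7 kcal/mol; this step is itself among the 176 steps counted.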